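I start with the drawing. `[RhH2+:1]<-1<-2(<-[CH:6](c3csc(CN[C@H]4[C@H](C)[C@H]5C(C)(C)[C@H](C5)C4)c3)=[CH2:3]1)(<-[OH]C)<-[P:2](CC[P:5]2(C)C)(C)C>>[RhH+:1]<-1(<-[P:2](CC[P:5]1(C)C)(C)C)(<-[OH]C)[C@H:6](c1csc(c1)CN[C@@H]1C[C@@H]2C(C)(C)[C@H]([C@H]1C)C2)[CH3:3]` I begin at the far end, on a bridged carbon cage that carries methyl groups. From one ring carbon I step to a secondary amine nitrogen, then through a methylene to a thiophene ring. That ring sits on C6. C6 is doubly bonded to C3, and that pair lies side-on on Rh1. Rh1 also holds H1 and one further hydride. The ligands on Rh1 at the start include bis(dimethylphosphino)ethane and methanol. The system carries a single positive charge in all, and the counterion was left out. The step is a hydride shift from a cationic rhodium dihydride to the end carbon of a bound alkene. C3-H1 forms, and Rh1-H1 and Rh1-C3 pass into an agostic contact. A neural network potential named OrbMol v2 yielded both geometries and energies. The alkene starts lined up with the bond from Rh1 to H1, so no turn is in the barrier.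

Working from the structures, the kind of step and a remark on the starting form, with no number in hand, the forecaster read the metal as a cationic rhodium centre holding two hydrides, an electron-rich chelating diphosphine, a weakly held methanol and a side-on vinyl group. With the alkene already lined up with the metal-hydrogen bond, the forecaster looked for little reorganisation and a compact saddle point, in which H1 slid from Rh1 to C3 while C6 tightened into a full sigma bond to the metal. The positive charge made the alkene hungry for electrons and the ligands around the metal seemed to loosen the hydride, and both points argued for a low barrier. The thienyl ring on C6 was thought to help a little by easing the developing electron deficiency and then giving a benzylic-type metal-carbon bond, though its bulk and some lost conjugation with the alkene took part of that back, while the remote amine was treated as a spectator. The forecaster judged the trade of a metal-hydrogen bond and an alkene pi bond for a carbon-hydrogen bond and a metal-carbon bond to be downhill, yet the unsaturated alkyl hydride product, even with an agostic contact from the new methyl group or from the ring, pointed to only a mild release of energy. The saddle point was placed early to mid-way, with Rh1-H1 stretched only a little.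

Now the numbers. OrbMol v2 imitates ωB97M-V/def2-TZVPD, and a small network taught at this level on like steps corrected the electronic energies. Electronic energies hold no zero-point energy, and a hydrogen moves in this step. Barriers start from the starting form, as gas-phase electronic energy. The path climbs to a saddle point 3.5 kcal/mol above the start. One starting conformer lies behind the barrier. On the barrier the forecaster named 7.0 kcal/mol, which is 3.5 kcal/mol too high. The second minimum sits 1.7 kcal/mol below the first. The guess for the end minus the start, -8.0 kcal/mol, came out 6.3 kcal/mol too low.

I follow the hydrogen first. Rh1-H1 moves from 1.58 Å through 1.63 Å at the top of the barrier to 1.85 Å. For Rh1-H1 in the transition state the guess stood at 1.70 Å, 0.07 Å too long. At the top of the barrier the angle Rh1-H1-C3 comes to about 90°; it is 71° in the starting form and 98° in the final form. No length is given for C3-H1 at the transition state, where the method is less sure. In the final form C3-H1 comes to 1.19 Å. Though it is not drawn, at the end H1 and C3 are still held by Rh1, an agostic contact. I turn to the carbons. In the starting form Rh1-C3 is 2.26 Å, at the top of the barrier 2.25 Å, in the final form 2.32 Å. In the starting form C6-C3 is 1.38 Å, at the top of the barrier 1.42 Å, in the final form 1.49 Å. Rh1-C6 is 2.18 Å at the top of the barrier and 2.09 Å in the final form. Then I check the chelate. Rh1-P5 is 2.36 Å in the starting form, 2.32 Å at the top of the barrier and 2.23 Å in the final form. In the starting form Rh1-P2 is 2.25 Å, at the top of the barrier 2.29 Å, in the final form 2.35 Å. I close the account. Forms with the ligands rearranged were not computed. The earlier and later steps of the cycle were not calculated.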